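What has to be known before any energy is quoted? Begin with the structures: `C/[CH:5]=[N+:3](/C)[O-:4].C/[CH:7]=[CH:6]/C(F)(F)F>>C[C@@H:5]1[N:3](C)[O:4][C@H:6](C(F)(F)F)[C@H:7]1C`. On the left, C5 carries a methyl group and one hydrogen and is double-bonded to N3. N3 carries a second methyl group and O4, with a positive formal charge on N3 and a negative one on O4. In the second reactant, C7 and C6 share the double bond; C7 carries a methyl group and C6 the trifluoromethyl group.

The drawing pairs C5 with C7, the carbon bearing the methyl group, and O4 with C6, the carbon bearing the trifluoromethyl group. Two bonds form, C5-C7 and O4-C6. C5-N3 drops to a single bond, and C7-C6 drops to a single bond. The product is a five-membered ring of C5, N3, O4, C6 and C7. As drawn, from left to right, this step is a 1,3-dipolar cycloaddition of a nitrone to an alkene.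

What exactly was optimised? The saddle point, of endo shape, and the minima on both sides were located at B3LYP-D3(BJ)/def2-SVP; every other level here is a single point on those geometries. That leaves three questions. How high is the barrier at the geometry's own level? What do the two single-point levels give for this saddle point? And how far does each of those barriers lie from the first one?

Unless something else is named, barriers are counted from the separated molecules and given in electronic energy, in the gas phase, at B3LYP-D3(BJ)/def2-SVP. For this step the calculation finds a 9.6 kcal/mol barrier above the separated molecules, in electronic energy at B3LYP-D3(BJ)/def2-SVP in the gas phase. The first single point comes to a 14.6 kcal/mol barrier above the separated molecules, in electronic energy at M06-2X/6-311+G(d,p)//B3LYP-D3(BJ)/def2-SVP in the gas phase. The second single point yields an 11.9 kcal/mol barrier above the separated molecules, in electronic energy at ωB97X-D/def2-SVP//B3LYP-D3(BJ)/def2-SVP in the gas phase.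

What about the two ends of the step, the separate reactants and the separate product? The geometry's own level gives a reaction energy of -29.6 kcal/mol between the separate, relaxed molecules of the two sides, in electronic energy at B3LYP-D3(BJ)/def2-SVP in the gas phase. From the first single point comes a reaction energy of -33.6 kcal/mol between the separate, relaxed molecules of the two sides, in electronic energy at M06-2X/6-311+G(d,p)//B3LYP-D3(BJ)/def2-SVP in the gas phase. The second single point yields a reaction energy of -36.3 kcal/mol between the separate, relaxed molecules of the two sides, in electronic energy at ωB97X-D/def2-SVP//B3LYP-D3(BJ)/def2-SVP in the gas phase.

Each single-point barrier now has to be set beside the one from the geometry's own level. Taking the first single-point level, set against B3LYP-D3(BJ)/def2-SVP, M06-2X/6-311+G(d,p)//B3LYP-D3(BJ)/def2-SVP raises the barrier, counted from the separated molecules, by 5.0 kcal/mol; both barriers are in electronic energy in the gas phase. For the second, in the same manner, set against B3LYP-D3(BJ)/def2-SVP, ωB97X-D/def2-SVP//B3LYP-D3(BJ)/def2-SVP raises the barrier, counted from the separated molecules, by 2.3 kcal/mol; both barriers are in electronic energy in the gas phase. Endo and exo go by the alkene's methyl group here, and not by its trifluoromethyl group.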